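`C[N:9]=[N+:8]=[N-:3].COC(=O)C[C:7]#[C:4]C`

We have two bonds to make on this board, N9-C7 and N3-C4, and as drawn we have none to break outright. The whole reaction goes up as `C[N:9]=[N+:8]=[N-:3].COC(=O)C[C:7]#[C:4]C>>COC(=O)C[c:7]1[n:9](C)[n:8][n:3][c:4]1C`.

Let us take the partners in turn. The azide `C[N:9]=[N+:8]=[N-:3]` is a chain of three nitrogens, N9, N8 and N3, with a methyl group on N9 and formal charges on N8 and N3. The alkyne `COC(=O)C[C:7]#[C:4]C` has its triple bond between C7 and C4; C4 carries a methyl group, and C7 carries a methylene that leads to the ester group. On the right-hand side stands `COC(=O)C[c:7]1[n:9](C)[n:8][n:3][c:4]1C`. Reading round its ring we meet N9, N8, N3, C4 and C7, five atoms in all, with the methyl group still on N9 and the methylene with its ester group still on C7. N9 therefore ends up bonded to the carbon that bears the ester side chain, and N3 to the carbon that bears the methyl group. N9-N8, N8-N3 and C7-C4 stay between the same atoms and now lie in the ring.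

As drawn, from left to right, this step is a 1,3-dipolar cycloaddition of an azide to an alkyne.

N9-C7 and N3-C4 are the bonds to watch, and for them we need the conventions of the calculation on the board. For the energies, the level is B3LYP-D3(BJ)/def2-SVP in the gas phase, the energies are given in electronic energy and a barrier is counted from the complex of the two partners, unless something else is named. For the bonds, by bond order is meant the Wiberg bond order in the IAO basis, by charge the IAO charge.

We walk along the path with our eyes on two pairs of atoms, N9 with C7 and N3 with C4. 4% into the stretch of the path in which the bonds change, the electronic energy at B3LYP-D3(BJ)/def2-SVP in the gas phase stands at 15.6 kcal/mol above the complex of the two partners; N9-C7 is 2.47 Å long (bond order 0.08), N3-C4 is 2.46 Å long (0.08).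

Where does the transition state lie? 30% of the stretch of the path in which the bonds change lies before the transition state. How high does it stand? The calculation gives a 21.8 kcal/mol barrier above the complex of the two partners, in electronic energy at B3LYP-D3(BJ)/def2-SVP in the gas phase. Beside that number we write a 25.6 kcal/mol barrier above the complex of the two partners, in electronic energy at ωB97M-V/def2-TZVP//B3LYP-D3(BJ)/def2-SVP in the gas phase. How far have the two forming bonds come at the transition state? At the transition state the two forming bonds stand, on average, at 22% of their change in bond order; under 40% counts as early and over 60% as late, so it is early; the per cent of the stretch measures something else, the place on the way. The path has a single stage.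

We walk on and look again at N9 with C7 and at N3 with C4. 76% into the stretch of the path in which the bonds change, the electronic energy at B3LYP-D3(BJ)/def2-SVP in the gas phase stands at 18.8 kcal/mol below the complex of the two partners; N9-C7 is 1.75 Å long (bond order 0.88), N3-C4 is 1.55 Å long (1.03). At 76% of that stretch the path is not yet at its end: the energy there lies 48.3 kcal/mol above the minimum at the product end of the path. The step comes out with a reaction energy of -67.1 kcal/mol between the minima at the two ends of the path, in electronic energy at B3LYP-D3(BJ)/def2-SVP in the gas phase.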